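What happens to this bicyclic compound when it comes apart, and what can I carry from this step to a further one of its class?

Start with the drawing: `c1coc([C@H:4]2[C@H:6]3[CH:10]=[CH:3][C@H:2]([CH:5]=[CH:1]3)[CH2:11]2)n1>>[cH:3]1[cH:10][cH:6][cH:1][cH:5][cH:2]1.c1coc([CH:4]=[CH2:11])n1`. An oxazole ring sits on C4, joined through the ring carbon between its oxygen and its nitrogen; C4 also carries one hydrogen, and its neighbour C11 is a methylene carbon. As drawn, from left to right, this step is a retro-Diels-Alder loss of an alkene from a bicyclooctadiene to an arene.

Now take each side in turn. The reactant, `c1coc([C@@H:4]2[CH2:11][C@H:2]3[CH:5]=[CH:1][C@@H:6]2[CH:10]=[CH:3]3)n1`, has two bridgehead carbons, C6 and C2, each bearing one hydrogen. Three bridges link them: C10-C3, drawn double; C5-C1, drawn double; and C4-C11, drawn single, which carries the oxazole ring. The product side holds two molecules. One is benzene, `[cH:3]1[cH:10][cH:6][cH:1][cH:5][cH:2]1`, whose six-membered ring is made of C3, C10, C6, C1, C5 and C2. The other is `[CH2:11]=[CH:4]c1ncco1`, the oxazole ring with a vinyl group made of C4 and C11.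

Two bonds break: C6-C4 and C2-C11. No bond forms between atoms that were apart in the reactant. C11-C4 rises to a double bond. C6-C10, C6-C1, C3-C2 and C2-C5, drawn single in the reactant, gain double-bond character in the benzene ring, where C10-C3 and C5-C1 are ring bonds too.

All energies are electronic energies in the gas phase; both levels are run on one set of geometries, from B3LYP-D3(BJ)/def2-SVP; each reaction energy is taken between the separate, relaxed molecules of the two sides. The reaction energy of this step is -8.1 kcal/mol at B3LYP-D3(BJ)/def2-SVP, -2.1 kcal/mol at ωB97M-V/def2-TZVP; that is a shift of +6.0 kcal/mol. In this class, with 149 steps counted, the shift has its median at +3.6 kcal/mol; +2.4 kcal/mol to +5.3 kcal/mol holds eight of ten; among those counted, this step lies over that span. For a further step in this class, the estimate of the reaction energy at ωB97M-V/def2-TZVP is the value at B3LYP-D3(BJ)/def2-SVP plus 3.6 kcal/mol, give or take 1.7 kcal/mol (how far that span reaches from its median); that margin is on the change of level alone. This step by the rule: -8.1 kcal/mol plus 3.6 kcal/mol comes to -4.5 kcal/mol, against -2.1 kcal/mol at ωB97M-V/def2-TZVP, a gap of 2.4 kcal/mol, outside the margin.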